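Exam question: what happens, bond by bond, when the two molecules of this step combine, `c1cc([C:4]#[N+:1][S-:2])ccc1C1CC1.[CH:3]#[CH:6]>>c1cc(-[c:4]2[n:1][s:2][cH:6][cH:3]2)ccc1C1CC1`?

Answer. Start with the groups on the reacting atoms. C4 carries a benzene ring, and that ring bears a cyclopropyl group in the para position. C4 is joined by a triple bond to N1, which has the positive formal charge, and N1 is joined to S2, which has the negative formal charge and bears no further group. The atoms C4, N1 and S2 thus make a chain of three, with S2 at one end and C4 at the other. In the second molecule, C3 and C6 are joined by a triple bond, and each of them bears one hydrogen and no other group.

On the right of the arrow, C4 is bonded to C3 and S2 is bonded to C6. The product holds a five-membered ring in which nitrogen and sulfur are neighbours, and one ring carbon carries the aryl group. C4-C3 and S2-C6 are the two new bonds. C4-N1 and C3-C6, triple bonds on the left, stand as ring bonds on the right. The hydrogens on C3 and C6 stay on those atoms.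

As drawn, from left to right, this step is a 1,3-dipolar cycloaddition of a nitrile sulfide to an alkyne.

Three matters stay open, and each is asked where the path reaches it. Energies and bond orders need a convention for that. The level is B3LYP-D3(BJ)/def2-SVP in the gas phase and the energies are given in electronic energy, unless something else is named; a barrier is counted from the complex of the two partners. The bond orders are of Wiberg's kind, in the IAO basis and the charges are IAO charges.

Along the path, the atoms to look at are C4 and C3 on the one side and S2 and C6 on the other, the pairs that are to be joined. At 1% of the stretch of the path in which the bonds change the electronic energy at B3LYP-D3(BJ)/def2-SVP in the gas phase is 9.2 kcal/mol above the complex of the two partners, with C4-C3 at 2.59 Å (bond order 0.07), S2-C6 at 2.94 Å (0.08).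

How high is the barrier on the way to C4-C3 and S2-C6? The calculation gives a 12.9 kcal/mol barrier in electronic energy above the complex of the two partners at B3LYP-D3(BJ)/def2-SVP in the gas phase. Beside it stands a 15.6 kcal/mol barrier in electronic energy above the complex of the two partners at ωB97M-V/def2-TZVP//B3LYP-D3(BJ)/def2-SVP in the gas phase.

Where does the transition state lie? The transition state comes at 22% of the stretch of the path in which the bonds change, and judged by how far the bond changes have come, the transition state is early.

Do C4-C3 and S2-C6 change together or one after the other? C4-C3 and S2-C6 are about equally far along at the transition state, and along the path the bonds change in one stage. C4-C3 reaches half of its change at 43% of the stretch of the path in which the bonds change, and S2-C6 reaches half of its change at 48% of that stretch.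

The pairs C4 with C3 and S2 with C6 are the ones to read once more. At 75% of the stretch of the path in which the bonds change the electronic energy at B3LYP-D3(BJ)/def2-SVP in the gas phase is 39.3 kcal/mol below the complex of the two partners, with C4-C3 at 1.54 Å (bond order 1.06), S2-C6 at 2.23 Å (0.92).

The point at 75% of that stretch is not the path's end: its energy stands 36.1 kcal/mol above the minimum at the product end of the path. For the step as a whole there is a reaction energy in electronic energy between the minima at the two ends of the path at B3LYP-D3(BJ)/def2-SVP in the gas phase that comes to -75.4 kcal/mol.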